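Which bonds have to be made and broken in `C/[CH:9]=[CH:7]/[N-:6][N+:8]#[C:3]c1ccc([N+](=O)[O-])cc1>>C[C@@H:9]1[CH:7]=[N:6][N:8]=[C:3]1c1ccc([N+](=O)[O-])cc1`? C3-C9 forms. C7-C9 drops to a single bond, N6-C7 rises to a double bond, and C3-N8, drawn triple in the reactant, is drawn double in the product. No pair of bonded atoms comes apart altogether.

What becomes of the molecule? The reactant is an open chain, with the methyl group on C9, the nitrophenyl ring on C3, a formal negative charge on N6 and a formal positive charge on N8. The product carries neither of these two charges. Its new ring has five atoms. That ring runs through C3, C9, C7, N6 and N8, and the methyl group and the nitrophenyl ring both stand on it. As drawn, from left to right, this step is a 1,5-electrocyclisation of an N-vinyl nitrile imine.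

Which structures do the energies belong to? The saddle point and the minima on both sides were optimised at B3LYP-D3(BJ)/def2-SVP. Each other level in this account is a single point on those same structures.

How high does the saddle point stand above the open chain, and where does the ring product lie? Unless something else is named, an energy here is an electronic energy at B3LYP-D3(BJ)/def2-SVP in the gas phase and a barrier is counted from the reactant at its lowest located minimum. For the closure of C3-C9 the calculation finds a barrier of 18.5 kcal/mol at B3LYP-D3(BJ)/def2-SVP in the gas phase, in electronic energy, above the reactant at its lowest located minimum. The whole step comes out with a -35.5 kcal/mol reaction energy at B3LYP-D3(BJ)/def2-SVP in the gas phase, in electronic energy, between the reactant and the product, each at its lowest located minimum.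

What does M06-2X/6-31G(d) make of the same structures? Its single points give a barrier of 17.3 kcal/mol at M06-2X/6-31G(d)//B3LYP-D3(BJ)/def2-SVP in the gas phase, in electronic energy, above the reactant at its lowest located minimum. For the step from open chain to ring they give a -46.5 kcal/mol reaction energy at M06-2X/6-31G(d)//B3LYP-D3(BJ)/def2-SVP in the gas phase, in electronic energy, between the reactant and the product, each at its lowest located minimum. How large is the shift in the barrier? Set against B3LYP-D3(BJ)/def2-SVP, M06-2X/6-31G(d)//B3LYP-D3(BJ)/def2-SVP lowers the barrier, counted from the reactant at its lowest located minimum, by 1.2 kcal/mol; both barriers are in electronic energy in the gas phase.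

And PBE0-D3(BJ)/def2-TZVP, the remaining level, on those structures once more? Here the saddle point carries a barrier of 16.9 kcal/mol at PBE0-D3(BJ)/def2-TZVP//B3LYP-D3(BJ)/def2-SVP in the gas phase, in electronic energy, above the reactant at its lowest located minimum. The ring product comes with a -41.5 kcal/mol reaction energy at PBE0-D3(BJ)/def2-TZVP//B3LYP-D3(BJ)/def2-SVP in the gas phase, in electronic energy, between the reactant and the product, each at its lowest located minimum. What is the shift this time? Set against B3LYP-D3(BJ)/def2-SVP, PBE0-D3(BJ)/def2-TZVP//B3LYP-D3(BJ)/def2-SVP lowers the barrier, counted from the reactant at its lowest located minimum, by 1.6 kcal/mol; both barriers are in electronic energy in the gas phase.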